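Notes on the loss of dinitrogen from a bridged azo ring system. What the forecaster could see: the structures, the bonds that change, the level, the medium and the question. What it could not see: any number from the calculation, neither a length nor an energy.

The reactant is `C[C@:9]12[C@@H](C(=O)C(F)(F)F)C[C@H:7]([CH:6]=[N:8]1)[N:2]=[N:4]2`. Read it slowly. The azo bridge N4-N2 spans two ring carbons, with C9-N4 at one end and N2-C7 at the other. C9 carries a methyl group and is also bonded to N8. N8 is double-bonded to C6, and C6 is attached to C7, so an imine link runs between the two bridge carbons. On the other side, the carbon next to C9 carries the trifluoroacetyl group, and a methylene joins that carbon to C7. C9-N4 and N2-C7 both break in this step, and the two nitrogens leave as `N#N`. What stays behind is `C[C:9]1=[N:8][CH:6]=[CH:7]C[C@@H]1C(=O)C(F)(F)F`. That product is a six-membered ring. As drawn there, C9-N8 and C7-C6 are double bonds, and C6-N8 is a single bond.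

The forecaster reasoned that losing dinitrogen and gaining conjugation would make the step strongly downhill. The forecaster concluded that the transition state should be early and should look like the reactant. The two bonds were not expected to stretch equally. The forecaster argued that C9-N4 should run ahead because electron deficiency building at C9 would spread over the imine and would be eased by the methyl group. The forecaster judged the delocalisation at C7 to be less effective, and it expected N2-C7 to lag and to be the shorter bond at the saddle point. The forecaster thought that a cycloreversion giving a conjugated ring should need a clearly thermal barrier, one that would sit beneath that of fully saturated azo systems. The forecaster reasoned that the trifluoroacetyl group should slightly disfavour positive character at C9 and should keep the barrier from falling too low.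

Now the calculation, beginning with the geometry at C9-N4. The optimised reactant has C9-N4 at 1.52 Å at the reactant end of the path, and the saddle point has C9-N4 at 1.80 Å at the transition state. The forecast of 2.15 Å for C9-N4 was 0.35 Å too long.

Then the other end of the bridge, N2-C7. The optimised reactant has N2-C7 at 1.51 Å at the reactant end of the path, and the saddle point has N2-C7 at 1.83 Å at the transition state. The forecast of 1.95 Å for N2-C7 was 0.12 Å too long, which counts as a hit.

Next, how far the bonding has moved. By bond order is meant the Wiberg bond order in the IAO basis, by charge the IAO charge, at B3LYP-D3(BJ)/def2-SVP. The bond order of C9-N4 at the transition state, 0.58, and that of N2-C7, 0.58, are about the same. The bridge itself stands at a bond order of 2.33 for N4-N2 at the transition state. The saddle point also shows a bond order of 1.25 for C9-N8, a bond order of 1.24 for C7-C6 and a bond order of 1.58 for C6-N8. C9-N4 has covered 37% of the way to its product bond order, and N2-C7 has covered 38% of the way to its product bond order. The two breaking bonds have made 38% of their change in bond order on average. The blind forecast that the transition state would be early holds: the transition state is early.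

What about the path as a whole? Along the path the bonds change in one stage, and along the path N2-C7 and C9-N4 change together. At the transition state, N2-C7 and C9-N4 are about equally far along.

Energies are the remaining matter. What follows is free energy (low modes after Grimme, 1 atm) at PBE0-D3(BJ)/def2-TZVP on geometries from B3LYP-D3(BJ)/def2-SVP in the gas phase wherever nothing else is named, with each barrier counted from the minimum at the reactant end of the path. For the whole step the calculation has a -38.8 kcal/mol reaction energy in free energy (low modes after Grimme, 1 atm) between the minima at the two ends of the path at PBE0-D3(BJ)/def2-TZVP//B3LYP-D3(BJ)/def2-SVP in the gas phase. What does a continuum medium do to the climb? Going from the gas phase to the SMD (solvation model based on density) continuum model of toluene at B3LYP-D3(BJ)/def2-SVP, in electronic energy, raises the barrier, counted from the reactant at its lowest located minimum, by 1.1 kcal/mol. Going from the gas phase to the SMD (solvation model based on density) continuum model of acetonitrile at B3LYP-D3(BJ)/def2-SVP, in electronic energy, raises the barrier, counted from the reactant at its lowest located minimum, by 2.5 kcal/mol. Back to free energy now, across several methods. Keeping the structures of the saddle point and of the minima on both sides as B3LYP-D3(BJ)/def2-SVP gave them, the barrier in free energy (low modes after Grimme, 1 atm) above the minimum at the reactant end of the path in the gas phase is 4.7 kcal/mol at B3LYP-D3(BJ)/def2-SVP, 4.7 kcal/mol at B3LYP-D3(BJ)/6-31G(d), 8.0 kcal/mol at PBE0-D3(BJ)/def2-SVP, 9.4 kcal/mol at ωB97X-D/def2-SVP and 7.2 kcal/mol at PBE0-D3(BJ)/def2-TZVP. The blind forecast of 28.0 kcal/mol for the barrier in free energy (low modes after Grimme, 1 atm) above the minimum at the reactant end of the path at PBE0-D3(BJ)/def2-TZVP//B3LYP-D3(BJ)/def2-SVP in the gas phase was 20.8 kcal/mol too high.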